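`COc1ccc(/[C:1]([CH3:8])=[CH:2]/[CH:6]=[O:3])cc1`

A: On C1 sit a methyl carbon, C8, and a methoxyphenyl ring. C2 links C1 to C6, the aldehyde carbon, which bears O3. The step as drawn is `COc1ccc(/[C:1]([CH3:8])=[CH:2]/[CH:6]=[O:3])cc1>>COc1ccc([C:1](=[CH2:8])/[CH:2]=[CH:6]\[OH:3])cc1`.

B: Which bonds change?

A: H8-C8 breaks and H8-O3 forms. C8-C1 and C2-C6 each rise to a double bond, while C1-C2 and C6-O3 each drop to a single bond. As drawn, from left to right, this step is a [1,5] sigmatropic shift of hydrogen from a methyl group, cis to the carbonyl group, to the oxygen of an enone or enal, giving a dienol.

B: What would one expect from the structures alone?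

A: The forecaster judged the methyl hydrogen to be weakly activated. It thought the carbonyl oxygen not very basic. The forecaster reasoned that the hydrogen would have to bridge a long span. It concluded that the barrier would be high. For the energy of the step, enol forms of aldehydes should lie uphill. The forecaster thought the methoxyphenyl ring would stabilize both ends about equally. The conjugation of the aryl diene should offset only part of the lost enal conjugation. The forecaster concluded that the step would be endothermic.

B: How high is the saddle point, then?

A: Unless something else is named, an energy here is an electronic energy at ωB97M-V/def2-TZVP on geometries from B3LYP-D3(BJ)/def2-SVP in the gas phase and a barrier is counted from the reactant at its lowest located minimum. The calculation gives a barrier of 27.8 kcal/mol in electronic energy above the reactant at its lowest located minimum at ωB97M-V/def2-TZVP//B3LYP-D3(BJ)/def2-SVP in the gas phase. On the height of the climb: the blind forecast of 38.0 kcal/mol for the barrier in electronic energy above the reactant at its lowest located minimum at ωB97M-V/def2-TZVP//B3LYP-D3(BJ)/def2-SVP in the gas phase proved 10.2 kcal/mol too high.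

B: What comes on top of the bare electronic energy?

A: Zero-point energy is the vibrational energy that a molecule keeps even at absolute zero. With that term included, we have a barrier of 25.1 kcal/mol in electronic energy with zero-point energy above the reactant at its lowest located minimum at ωB97M-V/def2-TZVP//B3LYP-D3(BJ)/def2-SVP in the gas phase.

B: And enthalpy?

A: Enthalpy brings a barrier of 24.4 kcal/mol in enthalpy above the reactant at its lowest located minimum at ωB97M-V/def2-TZVP//B3LYP-D3(BJ)/def2-SVP in the gas phase.

B: Free energy?

A: The harmonic treatment yields a barrier of 26.1 kcal/mol in free energy (harmonic, 1 atm) above the reactant at its lowest located minimum at ωB97M-V/def2-TZVP//B3LYP-D3(BJ)/def2-SVP in the gas phase. The treatment of low modes brings a barrier of 25.9 kcal/mol in free energy (low modes after Grimme, 1 atm) above the reactant at its lowest located minimum at ωB97M-V/def2-TZVP//B3LYP-D3(BJ)/def2-SVP in the gas phase.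

B: Does the standard state matter?

A: The harmonic route gives a barrier of 26.1 kcal/mol in free energy (harmonic, 1 M) above the reactant at its lowest located minimum at ωB97M-V/def2-TZVP//B3LYP-D3(BJ)/def2-SVP in the gas phase. The Grimme route gives a barrier of 25.9 kcal/mol in free energy (low modes after Grimme, 1 M) above the reactant at its lowest located minimum at ωB97M-V/def2-TZVP//B3LYP-D3(BJ)/def2-SVP in the gas phase.

B: Now keep the geometries and change the method.

A: In that comparison, with the saddle point and the minima on both sides kept as optimised at B3LYP-D3(BJ)/def2-SVP, the barrier in electronic energy above the reactant at its lowest located minimum in the gas phase comes to 26.2 kcal/mol at B3LYP-D3(BJ)/def2-SVP, 29.5 kcal/mol at B3LYP-D3(BJ)/6-31G(d), 26.8 kcal/mol at B3LYP-D3(BJ)/def2-TZVP, 24.5 kcal/mol at PBE0-D3(BJ)/def2-TZVP and 27.8 kcal/mol at ωB97M-V/def2-TZVP.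

B: Taken one at a time, against the method of the geometry?

A: Going from B3LYP-D3(BJ)/def2-SVP to B3LYP-D3(BJ)/6-31G(d)//B3LYP-D3(BJ)/def2-SVP, in electronic energy in the gas phase, raises the barrier, counted from the reactant at its lowest located minimum, by 3.3 kcal/mol. Going from B3LYP-D3(BJ)/def2-SVP to B3LYP-D3(BJ)/def2-TZVP//B3LYP-D3(BJ)/def2-SVP, in electronic energy in the gas phase, moves the barrier, counted from the reactant at its lowest located minimum, by 0.6 kcal/mol: the two values count as about the same. Going from B3LYP-D3(BJ)/def2-SVP to PBE0-D3(BJ)/def2-TZVP//B3LYP-D3(BJ)/def2-SVP, in electronic energy in the gas phase, lowers the barrier, counted from the reactant at its lowest located minimum, by 1.7 kcal/mol.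

B: And with a continuum around the molecule?

A: The barrier, counted from the reactant at its lowest located minimum, rises by 1.1 kcal/mol on the way from the gas phase into a conductor-like polarizable continuum model of acetonitrile, at B3LYP-D3(BJ)/def2-SVP, in electronic energy. The barrier, counted from the reactant at its lowest located minimum, moves by 1.0 kcal/mol on the way from the gas phase into the SMD (solvation model based on density) continuum model of acetonitrile, at B3LYP-D3(BJ)/def2-SVP, in electronic energy: the two values count as about the same. The barrier, counted from the reactant at its lowest located minimum, moves by 0.6 kcal/mol on the way from the gas phase into a conductor-like polarizable continuum model of toluene, at B3LYP-D3(BJ)/def2-SVP, in electronic energy: the two values count as about the same. The barrier, counted from the reactant at its lowest located minimum, moves by 0.5 kcal/mol on the way from the gas phase into the SMD (solvation model based on density) continuum model of toluene, at B3LYP-D3(BJ)/def2-SVP, in electronic energy: the two values count as about the same.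

B: Where does the step lead?

A: The path ends with a reaction energy of 8.1 kcal/mol in electronic energy between the minima at the two ends of the path at ωB97M-V/def2-TZVP//B3LYP-D3(BJ)/def2-SVP in the gas phase. The step has a reaction energy of 10.8 kcal/mol in electronic energy between the minima at the two ends of the path at B3LYP-D3(BJ)/def2-SVP in the gas phase. The step shows a reaction energy of 7.7 kcal/mol in electronic energy between the reactant and the product, each at its lowest located minimum at ωB97M-V/def2-TZVP//B3LYP-D3(BJ)/def2-SVP in the gas phase. The blind forecast of 10.0 kcal/mol for the reaction energy in electronic energy between the reactant and the product, each at its lowest located minimum at ωB97M-V/def2-TZVP//B3LYP-D3(BJ)/def2-SVP in the gas phase proved 2.3 kcal/mol too high.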